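Question: what does the step `COC/[CH:4]=[CH:1]/[CH:9]=[CH2:3].N#C[C:6]#[C:5]C#N>>COC[C@H:4]1[CH:1]=[CH:9][CH2:3][C:6](C#N)=[C:5]1C#N` make of its two molecules, bond by bond?

Answer: the first molecule is a diene, an open chain of four carbons with C4 and C3 as its ends. C4 bears a methoxymethyl group, and C3 is a bare methylene end. The second molecule is an alkyne whose triply bonded carbons, C5 and C6, each bear a cyano group. The step drawn here, read from left to right, is a Diels-Alder reaction with an alkyne as the dienophile.

In the diene, C1-C4 and C3-C9 are drawn double and C9-C1 is drawn single, with the C1-C4 double bond drawn trans. The product side is one molecule that carries a ring of six carbon atoms. New on that side are C3-C6, from the methylene end of the diene to one alkyne carbon, and C4-C5, from the substituted end to the other. Two bonds form and none breaks. C1-C4 drops to a single bond, C3-C9 drops to a single bond, and C9-C1 rises to a double bond. C6-C5, triple in the alkyne, drops to a double bond. C4 is a stereocentre on the product side, drawn with one configuration.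

In this class two molecules become one; for both reaction energies the reactant side's energy is taken off the product side's: a difference between the separate, relaxed molecules of the two sides; the level is B3LYP-D3(BJ)/def2-SVP in the gas phase, for geometries and harmonic frequencies too; 298.15 K, every species an ideal gas at 1 atm. The correction of this step is +16.4 kcal/mol: its reaction energy is -66.5 kcal/mol in electronic energy and -50.1 kcal/mol in free energy. By itself the entropy term is +13.2 kcal/mol: of two molecules' translation and rotation only one molecule's is left in the product; beside the entropy term stands +3.2 kcal/mol of zero-point energy and thermal enthalpy. Across all classes, over 22,021 computed steps in which two molecules become one (none larger than 28 non-hydrogen atoms), the corrections have their median at +18.1 kcal/mol; +16.1 kcal/mol to +19.7 kcal/mol holds four in five; so a step of no known class is estimated by its electronic reaction energy plus 18.1 kcal/mol, with 2.0 kcal/mol as the margin. The margin is too narrow for some kinds of joining, though, whose correction is only about 15 kcal/mol. Within the class, over 121 counted steps, the correction has its median at +16.6 kcal/mol; +15.6 kcal/mol to +19.0 kcal/mol holds four of five; this step's own correction lies inside that range. The class's rule gives a further step's reaction energy in free energy as its electronic reaction energy plus 16.6 kcal/mol, give or take 2.4 kcal/mol, that range's farthest reach from its median; what the margin covers is the correction's spread, not the error of a reaction energy. For this step the count of molecules alone leads to -48.4 kcal/mol, the calculation to -50.1 kcal/mol: a gap of 1.7 kcal/mol, inside the count's margin of 2.0 kcal/mol. By the class's median, -66.5 kcal/mol plus 16.6 kcal/mol, the estimate for this step is -49.9 kcal/mol: a gap of 0.2 kcal/mol to the computed -50.1 kcal/mol, inside the class's margin of 2.4 kcal/mol; on this step the class's rule is the closer of the two.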